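The groups around the reacting atoms are the first thing to read in `FC(F)[C:8](/[CH:7]=[CH:6]/CCC[CH:2]=[CH2:5])=[CH2:1]>>FC(F)[C:8]1=[CH:7][C@H:6]2CCC[C@H:2]2[CH2:5][CH2:1]1`. C8 carries the difluoromethyl group and is double-bonded to the methylene carbon C1. Next along the chain, C7 and C6 share the second double bond, and each has one hydrogen. C6 also carries a chain of three methylene groups, and that chain ends at C2, which is double-bonded to the methylene carbon C5.

The step drawn here, read from left to right, is an intramolecular Diels-Alder reaction.

Two bonds form, C6-C2 and C1-C5. C7-C8 rises to a double bond, while C6-C7, C8-C1 and C2-C5 each drop to a single bond. The product has a six-membered ring fused to a five-membered ring. The ring fusion at the saddle point is cis.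

Before any calculation, a forecaster looked at these structures. From them one would expect neither partner to be strongly polarized, so the barrier should get no large stabilization. It thought the tether should remove much of the cost of bringing the two ends together. The forecaster reasoned that the mildly withdrawing difluoromethyl group should make C1 the most electron-poor end of the four-carbon unit. C5 would be the richer end of its double bond. The forecaster judged that joining the two substituted carbons C6 and C2 would be more demanding. It expected C1-C5 to change ahead of C6-C2. The path should run in one stage, with the transition state central.

Anyone planning this ring closure wants to know where the climb peaks and how high it goes. For the numbers that come next, the setting, unless another is named: electronic energy, B3LYP-D3(BJ)/def2-SVP, the gas phase, with a barrier measured from the minimum at the reactant end of the path. Bond orders are Wiberg bond orders in the IAO basis and charges are IAO charges.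

Where does the transition state lie? The transition state is reached at 44% of the stretch of the path in which the bonds change. Look there at C6-C2 and C1-C5: 44% into the stretch of the path in which the bonds change, the electronic energy at B3LYP-D3(BJ)/def2-SVP in the gas phase stands at 17.6 kcal/mol above the minimum at the reactant end of the path; C6-C2 is 2.37 Å long (bond order 0.29), C1-C5 is 2.15 Å long (0.41). On position, the blind forecast that the transition state would be central does not hold: judged by how far the bond changes have come at the transition state, 35% on average (under 40% early, over 60% late), the transition state is early; the per cent of the stretch says where it lies on the way, which is another measure.

Now the height of the climb. With the second method the calculation arrives at a 22.4 kcal/mol barrier in electronic energy above the minimum at the reactant end of the path at ωB97M-V/def2-TZVP//B3LYP-D3(BJ)/def2-SVP in the gas phase. The path itself has a 17.6 kcal/mol barrier in electronic energy above the minimum at the reactant end of the path at B3LYP-D3(BJ)/def2-SVP in the gas phase. The blind forecast of 26.0 kcal/mol for the barrier in electronic energy above the minimum at the reactant end of the path at B3LYP-D3(BJ)/def2-SVP in the gas phase came out 8.4 kcal/mol too high.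

Do the two new bonds change together or one after the other? C1-C5 reaches half of its change at 49% of the stretch of the path in which the bonds change, and C6-C2 reaches half of its change at 57% of that stretch. The blind forecast that C1-C5 would change before C6-C2 along the path has the numbers leaning in its favour: they put C1-C5 ahead, though not by enough on every measure for a firm call. The form of the path: the forecast that the path would run in one stage holds: along the path the bonds change in one stage.

Then take C6-C2 and C1-C5 once more: 97% into the stretch of the path in which the bonds change, the electronic energy at B3LYP-D3(BJ)/def2-SVP in the gas phase stands at 24.3 kcal/mol below the minimum at the reactant end of the path; C6-C2 is 1.75 Å long (bond order 0.90), C1-C5 is 1.58 Å long (0.97). The path goes on beyond the point at 97% of that stretch: the energy there is still 16.2 kcal/mol above the minimum at the product end of the path. The step as a whole has a reaction energy that comes to -40.5 kcal/mol in electronic energy between the minima at the two ends of the path at B3LYP-D3(BJ)/def2-SVP in the gas phase.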